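Both rings, every bond and the methylsulfonylmethyl arm stay the same on either side of this step, and only the angle between the rings turns. The molecule is `C[O:3][c:1]1cc(F)c[cH:8][c:10]1-[c:6]1[c:9](c(nc[cH:4]1)Nc1cc(ccc1)CS(=O)(=O)C)[F:2]`. The neural network potential OrbMol v2 supplied the energies and geometries. The moving part is C10-C6, the single bond joining the methoxy-bearing fluorophenyl ring to the fluoropyridine ring, which also carries the amine link to the far benzene ring. The motion is a turn about the bond between two aromatic rings, by way of the flat form. Next to the axis, C8 bears a hydrogen, C1 bears a methoxy group, C4 bears a hydrogen and C9 bears a fluorine. Going through the plane brings C1 past C4 and C8 past C9.

The forecaster took this crossing to be the kinder of the two flat arrangements, because the methoxy side met H4 and the fluorine side met H8, which kept the heavier groups apart. Each edge still pressed a hydrogen against a small first-row atom, which the forecaster judged worse than the hydrogen against hydrogen contacts of plain biphenyl but far milder than a collision with a methyl group. The forecaster reckoned that the methoxy methyl could point away from the axis, leaving only O3 against H4, a contact that might even attract weakly, and thought F2 against H8 equally soft. The angles at the axis were expected to splay outward in the flat form, and the forecaster also credited the electron-rich ring and the electron-poor pyridine with recovering a little energy by sharing electrons across the bond. All this pointed to a modest barrier, somewhat above that of plain biphenyl. For the start, the forecaster pictured the rings turned a bit further than in biphenyl, given the groups beside the axis.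

Now for what the calculation found, geometry first, energy after. The potential imitates ωB97M-V/def2-TZVPD. Start with the twist, the one angle that defines this motion. At the saddle point the twist of one ring against the other comes to 0°; it is about 55° before the turn and about 55° after the turn. The guess for the twist at the start, 52°, lay about 3° too narrow. The torsion angle C1-C10-C6-C9 measures 180° at the saddle. Next come the two edges of the ring pair, where atoms on opposite rings meet. At the transition state, where C1 meets C4, O3···H4 is down to 2.01 Å. On the edge where C8 faces C9, the closest contact at the transition state is H8···F2 at 1.95 Å. Then the axis itself and the angle beside it, the places to check when a molecule gives way at the transition state. C10-C6 is 1.50 Å at the saddle point, against 1.48 Å before the turn and 1.48 Å after the turn. The angle C10-C6-C9 reads 124° in the transition state, against 121° before the turn and 121° after the turn.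

Now the energy ledger, the part to copy into the margin beside the forecast. Barriers start from the starting minimum, as gas-phase electronic energy. The step costs a barrier of 6.9 kcal/mol. The path was traced from one starting conformer. The end minus the start comes to 0.0 kcal/mol, and the two count as level. For the barrier the forecast came to 4.5 kcal/mol, 2.4 kcal/mol too low. Last line for the margin, a limit worth keeping in view. The passage with C1 facing C9 was not computed.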